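`CC[S@@:1](=O)c1ccccc1F.C[C:9](=[O:7])[O:3][OH:4]`

The sulfur S1 of the sulfoxide carries three groups as drawn: an ethyl group, an oxygen, and a phenyl ring with fluorine on the ring carbon next to the one bonded to S1. In the peracid, the carbonyl carbon C9 bears a methyl group, the doubly bonded oxygen O7 and the singly bonded oxygen O3. O3 is joined to O4, and O4 carries the hydrogen H4. The reaction as drawn is `CC[S@@:1](=O)c1ccccc1F.C[C:9](=[O:7])[O:3][OH:4]>>CC[S@@:1](=O)(c1ccccc1F)=[O:4].C[C:9]([OH:7])=[O:3]`. The step drawn here, read from left to right, is an oxidation of a sulfoxide to a sulfone by a peracid.

Two bonds form, S1-O4 and H4-O7, and two break, O4-H4 and O4-O3. Three of these four meet at O4. The fourth joins H4 to the carbonyl oxygen O7 of the peracid. On the acid side, the drawing also changes the bonds at C9: O3-C9 rises to a double bond and C9-O7 drops to a single bond. The ethyl group, the ring and the oxygen already on S1 are drawn alike on both sides, and so is the methyl group on C9.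

Barriers are counted from the complex of the two partners; unless something else is named they are given in electronic energy, in the gas phase, at B3LYP-D3(BJ)/def2-SVP. By bond order is meant the Wiberg bond order in the IAO basis.

The atoms to look at on the climb are O4 and its three partners S1, O3 and H4. 26% into the stretch of the path in which the bonds change, the electronic energy at B3LYP-D3(BJ)/def2-SVP in the gas phase stands at 11.7 kcal/mol above the complex of the two partners; S1-O4 is 2.22 Å long (bond order 0.26), H4-O7 is 1.73 Å long (0.11), O4-H4 is 1.00 Å long (0.75), O4-O3 is 1.72 Å long (0.61).

Where does the transition state lie? The transition state lies at 32% of the stretch of the path in which the bonds change. In the calculation, the climb to this saddle point comes to a barrier of 11.9 kcal/mol in electronic energy above the complex of the two partners at B3LYP-D3(BJ)/def2-SVP in the gas phase. Computed anew, the same climb is a barrier of 21.5 kcal/mol in electronic energy above the complex of the two partners at ωB97M-V/def2-TZVP//B3LYP-D3(BJ)/def2-SVP in the gas phase.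

How far have the forming and breaking bonds come at this saddle point? The four forming and breaking bonds have made 21% of their change in bond order at the transition state, on average: by that measure (under 40% early, over 60% late) it is early; where it lies on the way, in per cent of the stretch, is another measure. The path runs in one stage.

Do the bonds change together or one after the other? Along the path O4-O3 changes before S1-O4, and along the path S1-O4 changes before H4-O7.

Where on the stretch do the two bonds between the heavy atoms at O4 pass the middle of their change? O4-O3 reaches half of its change at 36% of the stretch of the path in which the bonds change, and S1-O4 reaches half of its change at 57% of that stretch.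

And how do the two bonds at the hydrogen H4 behave relative to each other? Along the path H4-O7 and O4-H4 change together.

Where on the stretch do these two pass the middle of their change? H4-O7 reaches half of its change at 86% of the stretch of the path in which the bonds change, and O4-H4 reaches half of its change at 87% of that stretch.

The atoms to look at now are H4, O4 and O7, with S1 and O3 beside them. 99% into the stretch of the path in which the bonds change, the electronic energy at B3LYP-D3(BJ)/def2-SVP in the gas phase stands at 36.5 kcal/mol below the complex of the two partners; S1-O4 is 1.61 Å long (bond order 1.02), H4-O7 is 1.02 Å long (0.69), O4-H4 is 1.61 Å long (0.16), O4-O3 is 2.36 Å long (0.02).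

At 99% of that stretch the path is not yet at its end: the energy there lies 26.1 kcal/mol above the minimum at the product end of the path. The calculation gives the step a reaction energy of -62.6 kcal/mol in electronic energy between the minima at the two ends of the path at B3LYP-D3(BJ)/def2-SVP in the gas phase. A basis as small as def2-SVP describes oxidised sulfur poorly. On the same geometries the more reliable ωB97M-V/def2-TZVP gives this step a reaction energy of -76.9 kcal/mol.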